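`FC(F)(F)[C:7]([CH2:3][O:5][CH:9]=[CH2:2])=[CH2:8]`

A trifluoromethyl group sits on C7, the carbon bonded to both C3 and C8, in the step `FC(F)(F)[C:7]([CH2:3][O:5][CH:9]=[CH2:2])=[CH2:8]>>FC(F)(F)[C:7](=[CH2:3])[CH2:8][CH2:2][CH:9]=[O:5]`. As drawn, from left to right, this step is a Claisen-type [3,3]-sigmatropic rearrangement of an allyl vinyl or allyl aryl ether, sulfide or amine. The molecule on the left is an acyclic ether in which O5 links the methylene carbon C3 to the vinyl carbon C9. C9 carries one hydrogen and stands at the inner end of the vinyl group, whose terminal methylene carbon is C2. C3 is attached to C7, and C7 carries a double bond to the methylene carbon C8. The molecule on the right is an open-chain aldehyde with C9 as its carbonyl carbon and O5 as its carbonyl oxygen. Its carbon chain runs from C9 through the methylene carbons C2 and C8 to C7, and C3 is now the terminal methylene carbon of an alkene. C2-C8 is the new bond, joining the two methylene ends of the reactant. O5-C3 breaks, and the oxygen stays bound to C9 alone. C9-O5 rises to a double bond, and C2-C9 drops to a single bond. C3-C7 rises to a double bond, and C7-C8 drops to a single bond. Reaction energies are differences between the reactant and the product, each at its lowest located minimum; the geometries come from B3LYP-D3(BJ)/def2-SVP and stay the same at both levels; the energies are electronic, in the gas phase. The reaction energy of this step is -15.5 kcal/mol at M06-2X/def2-TZVP, -18.0 kcal/mol at ωB97M-V/def2-TZVP; that is a shift of -2.5 kcal/mol. Among the 2,197 steps counted for this class, the median shift is -2.6 kcal/mol and eight of ten fall between -3.4 kcal/mol and -1.4 kcal/mol; this step is among those counted and lies inside that span. Given a further step of the class, its reaction energy at M06-2X/def2-TZVP less 2.6 kcal/mol stands for the one at ωB97M-V/def2-TZVP, allowing 1.2 kcal/mol (how far the span above reaches from its median); what the margin covers is the shift's spread among the counted steps, not the error of either level. This step by the rule: -15.5 kcal/mol less 2.6 kcal/mol comes to -18.1 kcal/mol, where ωB97M-V/def2-TZVP gives -18.0 kcal/mol; the difference, 0.1 kcal/mol, is inside the margin.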